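A forecaster working from the drawing alone had the structures, the bonds that change, the level and the medium before it, and it had no number of the calculation. The step in question is `FC(F)(F)c1cccc([C:6]2=[CH:2][CH2:9][S:5][CH:7]=[CH:8]2)c1>>FC(F)(F)c1cccc(/[C:6]([CH:2]=[CH2:9])=[CH:8]/[CH:7]=[S:5])c1`. Nothing in that drawing gives a distance at the saddle point, a bond order there, or an energy.

What the drawing does give is the connectivity. The ring of the reactant has six atoms: S5, C7, C8, C6, C2 and C9. C9 is the saturated ring carbon, bound to S5 and C2 and bearing two hydrogens. C6 lies between C2 and C8 and carries the aryl ring, whose trifluoromethyl group stands meta to that link. The step drawn here, read from left to right, is a six-electron ring opening of a 2H-thiopyran, in which the bond from sulfur to the saturated ring carbon breaks, to an open-chain thiocarbonyl compound with a cis middle double bond.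

Reading across the arrow, S5-C9 breaks. C9-C2, C6-C8 and S5-C7 each rise to a double bond, while C2-C6 and C8-C7 each drop to a single bond. In the open chain, C2 and C9 form a vinyl arm on C6, and C7 ends the chain as a thiocarbonyl carbon bound to S5.

The forecaster reasoned that a long and comparatively weak sulfur-carbon single bond would be easy to stretch. It argued that the product would gain only a poor pi bond between carbon and sulfur. The forecaster concluded that the opening should be distinctly uphill. It reasoned that an uphill step would place the transition state late, with S5-C9 stretched well toward separation. The forecaster inferred a figure for the barrier and a figure for the S5-C9 length at the transition state from this.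

The calculated quantities can now be taken in turn, beginning with the overall form of the path. The path has a single stage. Attention then goes to the breaking bond. The optimised structures have S5-C9 measuring 1.84 Å at the reactant end of the path, then S5-C9 measuring 2.63 Å at the transition state. The forecast of 2.38 Å for S5-C9 came out 0.25 Å too short.

The energy of the climb comes next, and its convention needs stating. Unless something else is named, an energy here is an electronic energy at ωB97M-V/def2-TZVP on geometries from B3LYP-D3(BJ)/def2-SVP in the gas phase and a barrier is counted from the reactant at its lowest located minimum. With the saddle point and the minima on both sides kept as optimised at B3LYP-D3(BJ)/def2-SVP, the barrier in electronic energy above the reactant at its lowest located minimum in the gas phase comes to 23.1 kcal/mol at B3LYP-D3(BJ)/def2-SVP, 28.9 kcal/mol at M06-2X/6-311+G(d,p), 27.5 kcal/mol at PBE0-D3(BJ)/def2-SVP, 30.4 kcal/mol at ωB97X-D/def2-TZVP and 31.1 kcal/mol at ωB97M-V/def2-TZVP. The blind forecast of 31.0 kcal/mol for the barrier in electronic energy above the reactant at its lowest located minimum at ωB97M-V/def2-TZVP//B3LYP-D3(BJ)/def2-SVP in the gas phase came out 0.1 kcal/mol too low, which counts as a hit. At the far end of the path, the open-chain product comes with a reaction energy of 20.0 kcal/mol in electronic energy between the reactant and the product, each at its lowest located minimum at ωB97M-V/def2-TZVP//B3LYP-D3(BJ)/def2-SVP in the gas phase.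

The medium is a separate question, and two continuum treatments address it. Going from the gas phase to the SMD (solvation model based on density) continuum model of acetonitrile at B3LYP-D3(BJ)/def2-SVP, in electronic energy, moves the barrier, counted from the reactant at its lowest located minimum, by 0.0 kcal/mol: the two values count as about the same. Going from the gas phase to the SMD (solvation model based on density) continuum model of toluene at B3LYP-D3(BJ)/def2-SVP, in electronic energy, moves the barrier, counted from the reactant at its lowest located minimum, by 0.0 kcal/mol: the two values count as about the same.

What remains is the electronic character of the saddle point and how far each bond has travelled there. By bond order is meant the Wiberg bond order in the IAO basis, by charge the IAO charge, at B3LYP-D3(BJ)/def2-SVP. On the sulfur side of the breaking bond, the calculation has 0.19 e on S5 at the reactant end of the path, then -0.02 e on S5 at the transition state. On the methylene side, C9 carries -0.32 e on C9 at the reactant end of the path, then -0.21 e on C9 at the transition state.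

Turning to the bonds themselves, the saddle point has an S5-C9 bond order of 0.28 for the bond that breaks. The bonds bound for double-bond status carry an S5-C7 bond order of 1.60, a C9-C2 bond order of 1.61 and a C6-C8 bond order of 1.42. Those bound for single-bond status show a C2-C6 bond order of 1.25 and a C8-C7 bond order of 1.34. S5-C9 stands at 77% of its change in bond order. The blind forecast that the transition state would be late holds: this is a late transition state.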